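`Cl[C:1]#[N+:7][O-:8].COC(=O)[C:5](C(F)(F)F)=[O:2]`

How far along its path does the saddle point of this step lie, and does the step go with the others of its class?

Let us begin with the ring of atoms in which the bonds change: at the saddle point the reacting atoms C1, N7, O8, C5 and O2 form a ring of five atoms, and the reaction as drawn carries these labels: `Cl[C:1]#[N+:7][O-:8].COC(=O)[C:5](C(F)(F)F)=[O:2]>>COC(=O)[C@:5]1(C(F)(F)F)[O:8][N:7]=[C:1](Cl)[O:2]1`. The step drawn here, read from left to right, is a 1,3-dipolar cycloaddition of a nitrile oxide to a carbonyl group.

Now take the two molecules one at a time. The nitrile oxide, `[O-:8][N+:7]#[C:1]Cl`, is a short chain: a chlorine atom on C1, C1 joined by a triple bond to N7, and N7 joined by a single bond to O8. As drawn, N7 carries a formal plus charge and O8 a formal minus charge.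

The carbonyl compound, `COC(=O)[C:5](=[O:2])C(F)(F)F`, reacts at the double bond between C5 and O2. Beside O2, C5 bears two groups: a trifluoromethyl group and a methyl ester group, whose carbonyl carbon is bonded directly to C5. That ester holds a second carbonyl group, and it stands unchanged in the product.

Two bonds form. C1-O2 is a new bond, joining the carbon end of the nitrile oxide to the oxygen of the carbonyl group. O8-C5 is a new bond, joining the oxygen end of the nitrile oxide to the carbon of the carbonyl group. C1-N7 drops to a double bond. O2-C5 drops to a single bond. O8-N7 is drawn as a single bond on both sides of the arrow. Nothing leaves: every atom of the two molecules is still there in the product.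

That product, `COC(=O)[C@:5]1(C(F)(F)F)[O:8][N:7]=[C:1](Cl)[O:2]1`, is one molecule with no formal charges. Walk round its ring from C5 and you meet O8, N7, C1 and O2, and then C5 again. The chlorine atom stays on C1, which now has a double bond to N7 and a single bond to O2. The oxygen atoms O2 and O8 are both bonded to C5, which keeps its trifluoromethyl group and its ester group and so ends with four different groups on it.

Energies are electronic, at B3LYP-D3(BJ)/def2-SVP in the gas phase, counted from the complex of the two partners; how far a bond has come means the share made of its change in Wiberg bond order between the path's two ends. This step's barrier is 10.0 kcal/mol and its reaction energy -32.7 kcal/mol. The saddle point has C1-O2 at 2.00 Å (bond order 0.27) and O8-C5 at 2.11 Å (bond order 0.29). The 50 steps of its class, computed alike, have a median of 30% for how far the two forming bonds have come at the saddle point, and eight of ten lie between 27% and 31%; here it is 27% on the mean: this step lies at the lower edge of that span, within a point of its end. Cut in two at their median reaction energy, -28.4 kcal/mol, these steps part so: the more downhill half has its saddle points at a median of 29%, the other half at 31%: in this class the bonds have come less far at the saddle points of the more downhill steps; this step is of the more downhill half. Three classes, computed alike and ordered by their median reaction energies, each with that median and, behind it, the median of how far the bonds have come at its saddle points: a 1,3-dipolar cycloaddition of a nitrile oxide to a nitrile, 59 steps: -52.5 kcal/mol, 21%; this step's class, 50 steps: -28.4 kcal/mol, 30%; a [2+2] cycloreversion of a 4-alkylidene beta-lactone to two ketenes, 53 steps: +24.5 kcal/mol, 57%. On a next step of this step's class allow for 3 points to either side of the class's median: eight of ten or more of its steps lie within that; less far the more downhill that next step is. This step's reaction energy is better taken from ωB97M-V/def2-TZVP, which on the same geometries gives -42.6 kcal/mol. At ωB97M-V/def2-TZVP the median reaction energy for this step's class would be about -38 kcal/mol in place of -28.4 kcal/mol.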